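`Cl[C:3]#[N+:1][N-:5]c1ccccc1.Brc1ccc([C:8]#[CH:4])cc1`

We have to make two bonds, C3-C4 and N5-C8, in `Cl[C:3]#[N+:1][N-:5]c1ccccc1.Brc1ccc([C:8]#[CH:4])cc1>>Cl[c:3]1[n:1][n:5](-c2ccccc2)[c:8](-c2ccc(Br)cc2)[cH:4]1`. Nothing is drawn as breaking. C3 carries the chlorine, N5 the phenyl group, C8 the bromophenyl group and C4 its hydrogen. In the left-hand structure N1 bears a formal positive charge and N5 a formal negative charge, and the right-hand structure shows neither charge. On the left, C3-N1 and C4-C8 are drawn as triple bonds. On the right, C3, N1, N5, C8 and C4 stand in one ring of five atoms. Three of those atoms come from one molecule and two from the other. The end of the alkyne that bears the hydrogen goes to C3, and the end that bears the aryl group goes to N5.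

As drawn, from left to right, this step is a 1,3-dipolar cycloaddition of a nitrile imine to an alkyne.

At the transition state the reacting atoms form a ring of five atoms. Let us stay with that one saddle point and ask a plain question of it. When we say "the barrier", which number do we mean? How high is it, and where does it move as we change the kind of energy we count?

We need a convention on the board, and here it is: what follows is electronic energy at ωB97M-V/def2-TZVP on geometries from B3LYP-D3(BJ)/def2-SVP in the gas phase wherever nothing else is named, with each barrier counted from the separated molecules. The saddle point carries a barrier of 2.4 kcal/mol in electronic energy above the separated molecules at ωB97M-V/def2-TZVP//B3LYP-D3(BJ)/def2-SVP in the gas phase.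

Now we walk through the kinds of energy, one at a time. With the zero-point term in, we write down a barrier of 2.8 kcal/mol in electronic energy with zero-point energy above the separated molecules at ωB97M-V/def2-TZVP//B3LYP-D3(BJ)/def2-SVP in the gas phase. Enthalpy is next on the board, with a barrier of 2.7 kcal/mol in enthalpy above the separated molecules at ωB97M-V/def2-TZVP//B3LYP-D3(BJ)/def2-SVP in the gas phase.

Then we turn to free energy. Going from electronic energy to free energy (harmonic, 1 atm) at B3LYP-D3(BJ)/def2-SVP in the gas phase raises the barrier, counted from the separated molecules, by 12.9 kcal/mol. We write the barrier of this kind as a barrier of 15.3 kcal/mol in free energy (harmonic, 1 atm) above the separated molecules at ωB97M-V/def2-TZVP//B3LYP-D3(BJ)/def2-SVP in the gas phase.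

The vibrations themselves can be treated in another way. The treatment of low modes after Grimme gives each vibration an entropy between that of a harmonic oscillator and that of a free rotor, closer to the rotor the softer the vibration, while zero-point energy and enthalpy stay harmonic. With that treatment the board shows a barrier of 16.8 kcal/mol in free energy (low modes after Grimme, 1 atm) above the separated molecules at ωB97M-V/def2-TZVP//B3LYP-D3(BJ)/def2-SVP in the gas phase.

The standard state is the last thing we change. The harmonic treatment now gives a barrier of 13.4 kcal/mol in free energy (harmonic, 1 M) above the separated molecules at ωB97M-V/def2-TZVP//B3LYP-D3(BJ)/def2-SVP in the gas phase. The treatment of low modes gives a barrier of 14.9 kcal/mol in free energy (low modes after Grimme, 1 M) above the separated molecules at ωB97M-V/def2-TZVP//B3LYP-D3(BJ)/def2-SVP in the gas phase.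

Where does the step lead? The step has a reaction energy in electronic energy between the minima at the two ends of the path at B3LYP-D3(BJ)/def2-SVP in the gas phase that comes to -102.4 kcal/mol. The calculation also finds a reaction energy in electronic energy between the minima at the two ends of the path at ωB97M-V/def2-TZVP//B3LYP-D3(BJ)/def2-SVP in the gas phase that comes to -108.8 kcal/mol.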